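One molecule, `O=[C:4]=[CH:8]Cl`, carries a chlorine atom and a hydrogen atom on C8. The other, `C[C:6](C)=[C:5]=O`, carries two methyl groups on C6. In each, a central carbon, C4 or C5, holds the oxygen. The product side is the single molecule `C[C:6]1(C)[C:4](=O)[C@@H:8](Cl)[C:5]1=O`. The step drawn here, read from left to right, is a [2+2] cycloaddition of two ketenes to a cyclobutane-1,3-dione.

Which bonds are new on the product side? Two bonds form. C8-C5 joins the chlorine-bearing carbon to the central carbon of the other ketene, and C4-C6 joins the central carbon of the chlorinated ketene to the carbon with the two methyl groups.

Which bonds are gone? Each ketene gives up its carbon-carbon double bond. C8-C4 drops to a single bond, and C6-C5 drops to a single bond.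

What do the reacting atoms amount to on the product side? The product holds one four-membered ring. C8 is drawn with a stereo mark but is not a stereocentre, since only the labels tell its two ring branches apart; C6 is a quaternary carbon, and C4 and C5 are ketone carbons.

The two reaction energies told here are taken between the separate, relaxed molecules of the two sides, as the product side's energy less the reactant side's; the level is B3LYP-D3(BJ)/def2-SVP in the gas phase, for geometries and harmonic frequencies too; the class is one in which two molecules become one; each species counts as an ideal gas at 1 atm, 298.15 K. This step has an electronic reaction energy of -33.9 kcal/mol; in free energy it stands at -18.6 kcal/mol: a correction of +15.3 kcal/mol. The entropy term alone comes to +12.9 kcal/mol: the product is one molecule where two moved and turned freely, and that motion is now vibration; beside the entropy term stands +2.4 kcal/mol of zero-point energy and thermal enthalpy. Over 22,021 computed steps of every class in which two molecules become one (up to 28 non-hydrogen atoms), the median correction is +18.1 kcal/mol, four in five from +16.1 kcal/mol to +19.7 kcal/mol; for a step whose class is not counted, that gives: electronic reaction energy plus 18.1 kcal/mol, margin 2.0 kcal/mol. That margin comes from the classes counted, most of them cycloadditions, and does not hold for every class: many steps that join two molecules add only about 15 kcal/mol. Counting this class alone, 52 steps give a median correction of +16.6 kcal/mol, four in five between +15.8 kcal/mol and +17.3 kcal/mol; this step's own correction lies under that range. The reaction energy in free energy of a further step of this class is estimated by its electronic reaction energy plus 16.6 kcal/mol, the margin being 0.8 kcal/mol, as far as that range reaches from the median; the margins told here describe the correction's spread, not the reaction energy's accuracy. For this step the coarser estimate is -15.8 kcal/mol, the computed value -18.6 kcal/mol: 2.8 kcal/mol away, outside the coarser rule's margin of 2.0 kcal/mol. With the class known, -33.9 kcal/mol plus 16.6 kcal/mol comes to -17.3 kcal/mol, which leaves 1.3 kcal/mol to the computed -18.6 kcal/mol, outside the class's margin of 0.8 kcal/mol; of the two the class's rule lands nearer.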